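The bonds to be made and broken are named by the atom labels of the reaction `Fc1c(F)c(F)c([C:1]([CH:9]=[CH2:2])=[N+:6]=[N-:5])c(F)c1F>>Fc1c(F)c(F)c([C:1]2=[CH:9][CH2:2][N:5]=[N:6]2)c(F)c1F`. The step drawn here, read from left to right, is a 1,5-electrocyclisation of a vinyldiazo compound to a 3H-pyrazole. The reactant holds one chain of five atoms in which the whole change takes place: C2, C9, C1, N6 and N5, linked in that order. C2 is the methylene end of the vinyl group and carries two hydrogens; C9 is the inner vinyl carbon, carries one hydrogen and is drawn doubly bonded to C2. C1 is the diazo carbon: it holds C9 by a single bond, N6 by a double bond, and, as its third substituent, a benzene ring with five fluorine atoms, attached through the one ring carbon that bears no fluorine. In the diazo group N6 carries the formal positive charge and N5, the terminal atom, the formal negative charge; N5 has N6 as its sole neighbour. The two ends of the chain, C2 and N5, are unbonded in the reactant. The one bond to be made joins them: C2-N5 forms. No pair of bonded atoms comes apart, and the remaining change is a shift of double bonds. C2-C9 drops to a single bond, and C9-C1 rises to a double bond. The fluorinated ring stands identically on both sides. The product has a new five-membered ring of C1, C9, C2, N5 and N6. In it C2 is a methylene carbon between C9 and N5, C9 keeps its hydrogen, C1 bears the fluorinated ring, a double bond to C9 and a single bond to N6, and N5 and N6 are drawn doubly bonded. Gas phase, electronic energies, barriers from the reactant at its lowest located minimum; the geometries come from B3LYP-D3(BJ)/def2-SVP. This step's barrier is 27.5 kcal/mol at M06-2X/def2-TZVP and 24.5 kcal/mol at ωB97M-V/def2-TZVP: it moves by -3.0 kcal/mol. Of its class 54 steps are computed alike: for them that move has a median of -3.4 kcal/mol, and eight of ten lie between -3.8 kcal/mol and -3.0 kcal/mol: this step lies at the upper edge of that span. For a next step of this class computed alike: add the class's median to the barrier at M06-2X/def2-TZVP and allow for 0.4 kcal/mol: in eight of ten or more of these steps the sum lay that near the barrier at ωB97M-V/def2-TZVP. For this step the sum is 24.1 kcal/mol and the barrier at ωB97M-V/def2-TZVP 24.5 kcal/mol: 0.4 kcal/mol apart, within the allowance; taken as it is, the barrier at M06-2X/def2-TZVP misses that at ωB97M-V/def2-TZVP by 3.0 kcal/mol; this step is one of the 54 steps counted.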